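Take the reaction as drawn, `FC(F)(F)[C:1]#[N+:8][O-:9].C/[CH:2]=[N:6]/C>>C[C@@H:2]1[O:9][N:8]=[C:1](C(F)(F)F)[N:6]1C`, and start with the bonds to be made: C1-N6 and O9-C2. As drawn, from left to right, this step is a 1,3-dipolar cycloaddition of a nitrile oxide to an imine. And the bonds to be broken? As drawn, none breaks outright; you lose bond order instead, at two places that you can read off the structures. C1-N8 drops to a double bond, and N6-C2 drops to a single bond.

What are you looking at in each molecule? The nitrile oxide, `[O-:9][N+:8]#[C:1]C(F)(F)F`, is a chain of three reacting atoms. C1 carries a triple bond to N8, and N8 carries a single bond to O9. Formal charges sit on two of these atoms: plus on N8, minus on O9. Beyond the chain, C1 bears a trifluoromethyl group and nothing else.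

Now the imine, `C/[CH:2]=[N:6]/C`. It has one double bond, between C2 and N6. C2 bears a methyl group and a hydrogen, and N6 bears a methyl group. Those are all the substituents in the step, and none of them stands on N8 or O9.

Which end goes to which? Read the labels: the carbon of the nitrile oxide, C1, pairs with the imine nitrogen, N6, and the oxygen, O9, pairs with the imine carbon, C2.

What is new in the product, `C[C@@H:2]1[O:9][N:8]=[C:1](C(F)(F)F)[N:6]1C`? It has a five-membered ring, closed through the two new bonds and holding a carbon-nitrogen double bond. The formal charges are gone, and C2 is drawn as a stereocentre.

Counted from the separated molecules: electronic energies, gas phase, geometries from B3LYP-D3(BJ)/def2-SVP throughout. This step's barrier is 7.8 kcal/mol at M06-2X/def2-TZVP and 7.0 kcal/mol at ωB97M-V/def2-TZVP: it moves by -0.8 kcal/mol. The class's own record, 57 steps computed alike: a median move of -2.5 kcal/mol, eight of ten from -3.3 kcal/mol to -1.6 kcal/mol: this step lies over the upper end of that span. A next step of this class computed alike: its barrier at M06-2X/def2-TZVP plus the class's median, give or take 0.9 kcal/mol, is what to expect at ωB97M-V/def2-TZVP: it held in eight of ten or more of these steps. For this step the sum did not come within the allowance: 5.3 kcal/mol, 1.7 kcal/mol from its barrier at ωB97M-V/def2-TZVP; with nothing added the two barriers lie 0.8 kcal/mol apart; this step is one of the 57 steps counted.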